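`CC(=O)[C:2](C)=[N+:6]=[N-:5].c1coc([C:4]#[N:7])n1`

The ring in which the bonds change has five atoms, C2, N6, N5, N7 and C4, all labelled in the step as drawn: `CC(=O)[C:2](C)=[N+:6]=[N-:5].c1coc([C:4]#[N:7])n1>>CC(=O)[C@:2]1(C)[N:6]=[N:5][N:7]=[C:4]1c1ncco1`. C2 is the diazo carbon of `CC(=O)[C:2](C)=[N+:6]=[N-:5]`, and it also carries a methyl group and an acetyl group. C4 is the nitrile carbon of `[N:7]#[C:4]c1ncco1`. Two bonds form, C2-C4 and N5-N7. C2-N6 drops to a single bond, and C4-N7, drawn triple on the left, is drawn double on the right. The transition state is s-trans at the carbonyl group on C2.

The step drawn here, read from left to right, is a 1,3-dipolar cycloaddition of a diazo compound to a nitrile.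

How high is the barrier of this step, and is that height one number or several? A height needs a convention before it can be stated. Energies are given in electronic energy at ωB97M-V/def2-TZVP//B3LYP-D3(BJ)/def2-SVP in the gas phase, unless something else is named, and a barrier is counted from the separated molecules. The calculation finds a barrier of 19.1 kcal/mol in electronic energy above the separated molecules at ωB97M-V/def2-TZVP//B3LYP-D3(BJ)/def2-SVP in the gas phase.

Does this number stay put when the kind of energy changes? Zero-point energy comes in with a barrier of 20.0 kcal/mol in electronic energy with zero-point energy above the separated molecules at ωB97M-V/def2-TZVP//B3LYP-D3(BJ)/def2-SVP in the gas phase. Enthalpy brings a barrier of 19.4 kcal/mol in enthalpy above the separated molecules at ωB97M-V/def2-TZVP//B3LYP-D3(BJ)/def2-SVP in the gas phase. Free energy is the next kind, and there the step stands at a barrier of 33.2 kcal/mol in free energy (harmonic, 1 atm) above the separated molecules at ωB97M-V/def2-TZVP//B3LYP-D3(BJ)/def2-SVP in the gas phase. The standard state is a further choice within free energy, and the other one yields a barrier of 31.3 kcal/mol in free energy (harmonic, 1 M) above the separated molecules at ωB97M-V/def2-TZVP//B3LYP-D3(BJ)/def2-SVP in the gas phase.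

What becomes of free energy when the soft vibrations get a treatment of their own? The treatment of low modes after Grimme places the entropy of each vibration between that of a harmonic oscillator and that of a free rotor, the softer the vibration the closer to the rotor, while zero-point energy and enthalpy stay harmonic. Treated this way, the step has a barrier of 33.9 kcal/mol in free energy (low modes after Grimme, 1 atm) above the separated molecules at ωB97M-V/def2-TZVP//B3LYP-D3(BJ)/def2-SVP in the gas phase. The other standard state gives a barrier of 32.0 kcal/mol in free energy (low modes after Grimme, 1 M) above the separated molecules at ωB97M-V/def2-TZVP//B3LYP-D3(BJ)/def2-SVP in the gas phase.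

That settles the kinds of energy. Does the height stay put when the structures are kept and only the level of theory changes? Here the levels stand side by side: on the geometries optimised at B3LYP-D3(BJ)/def2-SVP, the saddle point's and those of the minima on both sides, the barrier in electronic energy above the separated molecules in the gas phase comes to 16.5 kcal/mol at B3LYP-D3(BJ)/def2-SVP, 15.1 kcal/mol at PBE0-D3(BJ)/def2-SVP, 18.0 kcal/mol at ωB97X-D/def2-SVP, 22.0 kcal/mol at ωB97X-D/def2-TZVP and 19.1 kcal/mol at ωB97M-V/def2-TZVP.

How does each of the other levels stand against the level of the geometries? The first comparison is a hybrid functional on the same basis set: set against B3LYP-D3(BJ)/def2-SVP, PBE0-D3(BJ)/def2-SVP//B3LYP-D3(BJ)/def2-SVP lowers the barrier, counted from the separated molecules, by 1.4 kcal/mol, both in electronic energy in the gas phase. The second keeps that basis set and changes the functional: set against B3LYP-D3(BJ)/def2-SVP, ωB97X-D/def2-SVP//B3LYP-D3(BJ)/def2-SVP raises the barrier, counted from the separated molecules, by 1.5 kcal/mol, both in electronic energy in the gas phase. The third keeps this functional and changes the basis set: set against B3LYP-D3(BJ)/def2-SVP, ωB97X-D/def2-TZVP//B3LYP-D3(BJ)/def2-SVP raises the barrier, counted from the separated molecules, by 5.5 kcal/mol, both in electronic energy in the gas phase.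

Where does the step lead, once the ring has closed? The path ends with a -7.0 kcal/mol reaction energy in electronic energy between the minima at the two ends of the path at ωB97M-V/def2-TZVP//B3LYP-D3(BJ)/def2-SVP in the gas phase. The geometry's own level shows a -0.6 kcal/mol reaction energy in electronic energy between the minima at the two ends of the path at B3LYP-D3(BJ)/def2-SVP in the gas phase.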